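The two bonds to make and break carry the labels of this reaction, `N=[C:2]=[CH:1][C:9](=O)[CH3:5]>>[H]/N=[C:2](\[CH:1]=[C:9]=O)[CH3:5]`: C5-C2 is the one to make, C5-C9 the one to break. In this step a carbon-carbon bond forms, a carbon-carbon bond breaks, a carbon-carbon single bond becomes a double bond and a carbon-carbon double bond becomes a single bond; the steps of its class, steps that start from one molecule, taken from two public data sets and computed anew, all share this pattern of bonds between the same elements. For the class it counts which bonds change and which of them share an atom, nothing else in the molecule; no member has more than 10 non-hydrogen atoms. Reading the reactant along its chain, C5 is a methyl carbon bearing three hydrogens, and it sits on C9, a ketone carbon that also bears a double-bonded oxygen. C9 is joined by a single bond to C1, which bears one hydrogen. C1 is joined by a double bond to C2, and C2 is joined by a double bond to a nitrogen bearing one hydrogen. The molecule is a ketenimine with an acetyl group on C1, and neither drawing shows a formal charge. In the step, C5-C9 breaks and C5-C2 forms. C9-C1 rises to a double bond, and C1-C2 drops to a single bond. At the saddle point C5, C2, C1 and C9 form a ring of four atoms. The product is a ketene that bears an imine carbon. Its new ketene unit has C9 bearing just the oxygen and C1, each by a double bond, while its new methyl group stands on C2, which now bears that methyl group, the imine nitrogen and C1. In this class one molecule passes through the saddle point; level, geometries and harmonic frequencies: B3LYP-D3(BJ)/def2-SVP; an ideal gas, 298.15 K, 1 atm; barriers count from the minimum at the reactant end of the path. The Gibbs free energy of activation is the electronic barrier plus the changes in zero-point energy and thermal enthalpy, plus the entropy term, which is minus the temperature times the change in entropy. This step's barrier is 62.3 kcal/mol in electronic energy and 60.2 kcal/mol in free energy: a correction of -2.1 kcal/mol. Four in five of 812 counted steps of the class show a correction from -3.8 kcal/mol to -0.1 kcal/mol, median -2.1 kcal/mol; this step's correction lies inside that range. A margin of 2.0 kcal/mol around the electronic barrier less 2.1 kcal/mol took in at least four in five of these steps: keep it for a further step. Checked on this step itself: 60.2 kcal/mol from the rule, 60.2 kcal/mol from the calculation, a distance of 0.0 kcal/mol, inside the margin.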